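`C[CH-:4]/[NH+:8]=[CH:3]/N.O[CH3:1]`

How far apart do two kinds of calculation put the barrier of this step, and what should I allow for on a next step like it?

Start with what sits at the reacting atoms: a methyl group on C4, an amino group on C3 and a hydroxyl group on C1, as drawn in `C[CH-:4]/[NH+:8]=[CH:3]/N.O[CH3:1]>>C[CH:4]([NH:8][CH2:3]N)[CH2:1]O`. The steps classed with this one are steps that start from two molecules, taken from a public data set and computed anew; they share one pattern of bonds with it: a carbon-carbon bond forms, a carbon-hydrogen bond forms, a carbon-hydrogen bond breaks and a carbon-nitrogen double bond becomes a single bond. The sorting looks at the changing bonds and at which of them share an atom, at nothing beyond in the molecules; the members hold up to 10 non-hydrogen atoms.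

One molecule has the chain C4, N8, C3, with the formal negative charge on C4 and the formal positive charge on N8. N8 is joined to C4 by a single bond and to C3 by a double bond, and each of these three atoms bears one hydrogen. The other molecule is methanol, whose carbon C1 bears three hydrogens, one of them H1. In this step, C1 gives up H1 to C3: the C1-H1 bond breaks and the C3-H1 bond forms. The C4-C1 bond forms in the same step, joining the methanol carbon to the negatively charged end of the chain. C3-N8 drops to a single bond. At the saddle point the reacting atoms form a ring of five atoms. In the product, free of formal charges, C4 bears a hydroxymethyl group and C3 bears two hydrogens.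

The geometries come from B3LYP-D3(BJ)/def2-SVP; the barriers, electronic energies in the gas phase, count from the separated molecules. From B3LYP/def2-SVP to B3LYP-D3(BJ)/def2-SVP this step's barrier goes from 32.9 kcal/mol to 27.8 kcal/mol: by -5.1 kcal/mol. Eight of ten of the 78 steps of its class computed alike show a move between -7.5 kcal/mol and -4.2 kcal/mol, with a median of -5.6 kcal/mol: this step lies inside that span. For a next step of this class computed alike: add the class's median to the barrier at B3LYP/def2-SVP and allow for 1.9 kcal/mol: in eight of ten or more of these steps the sum lay that near the barrier at B3LYP-D3(BJ)/def2-SVP. If nothing is added, this step's barrier at B3LYP/def2-SVP is 5.1 kcal/mol off the one at B3LYP-D3(BJ)/def2-SVP; with the median added the sum reads 27.3 kcal/mol and misses by 0.5 kcal/mol: within the allowance. This step is itself among the 78 steps counted.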